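`C1CC1[N+:6]([CH-:9][CH:7]=[CH2:4])=[CH2:8]`

The one bond that has to be made is C8-C4, and no bond has to be broken outright. The step as drawn is `C1CC1[N+:6]([CH-:9][CH:7]=[CH2:4])=[CH2:8]>>C1CC1[N:6]1[CH:9]=[CH:7][CH2:4][CH2:8]1`. Two drawn double bonds are involved: N6-C8 drops to a single bond and C7-C4 drops to a single bond. C9-C7 rises to a double bond. The cyclopropyl group on N6 stands in both structures.

In the reactant `[CH2:4]=[CH:7][CH-:9][N+:6](=[CH2:8])C1CC1`, N6 carries the formal positive charge and C9 the formal negative charge. N6 is bonded to three carbons: C8, a methylene end joined to it by a double bond, then C9, and the cyclopropyl carbon. C9 is bonded to C7, and C7 to C4, the second methylene end. Read along the chain, the atoms run C8, N6, C9, C7, C4, and the two methylene ends are the atoms that the new bond joins. The product `C1=CN(C2CC2)CC1` has a five-membered ring with one double bond in it, and it carries no formal charges.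

The step drawn here, read from left to right, is a 1,5-electrocyclisation of a C-vinyl azomethine ylide.

What is open is the height of the climb, the place of its top on the path, and the course of C8-C4 along the way. Two conventions come first. Unless something else is named, an energy here is an electronic energy at B3LYP-D3(BJ)/def2-SVP in the gas phase, and a barrier is counted from the minimum at the reactant end of the path. Bond orders are Wiberg bond orders in the IAO basis.

The atoms to watch are C8 and C4. How far apart are they near the start of the stretch? At 1% of the stretch of the path in which the bonds change the electronic energy at B3LYP-D3(BJ)/def2-SVP in the gas phase is 5.8 kcal/mol above the minimum at the reactant end of the path, with C8-C4 at 2.81 Å (bond order 0.23).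

Where does the transition state lie? The transition state lies at 34% of the stretch of the path in which the bonds change.

How high is the climb to that saddle point? The calculation gives a barrier of 10.7 kcal/mol in electronic energy above the minimum at the reactant end of the path at B3LYP-D3(BJ)/def2-SVP in the gas phase. Beside it stands a barrier of 9.3 kcal/mol in electronic energy above the minimum at the reactant end of the path at ωB97M-V/def2-TZVP//B3LYP-D3(BJ)/def2-SVP in the gas phase.

How far has the bond change come at the transition state? Judged by how far the bond change has come at the transition state, 32% (under 40% early, over 60% late), the transition state is early; the per cent of the stretch says where it lies on the way, which is another measure. As for the profile, the path runs in one stage.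

The bond that closes the ring is C8-C4. Where on the stretch does it reach the midpoint of its change? C8-C4 is half changed at 47% of the stretch of the path in which the bonds change.

C8 and C4 are the pair to look at once more. What length and bond order does C8-C4 have toward the close of the stretch? At 96% of the stretch of the path in which the bonds change the electronic energy at B3LYP-D3(BJ)/def2-SVP in the gas phase is 25.4 kcal/mol below the minimum at the reactant end of the path, with C8-C4 at 1.76 Å (bond order 0.96). At 96% of that stretch the path is not yet at its end: the energy there lies 13.1 kcal/mol above the minimum at the product end of the path. The step has a reaction energy of -38.5 kcal/mol in electronic energy between the minima at the two ends of the path at B3LYP-D3(BJ)/def2-SVP in the gas phase.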